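Draw the ring of `CC(=O)O[C:8]1=[CH:4][CH2:9][C:1](=O)[O:6][CH2:2]1` and six atoms come up: C8, C4, C9, C1, O6 and C2. An acetoxy group hangs on C8, and C8 carries the one ring double bond, to C4. On its other side sits C2, a methylene joined to the ring oxygen O6. C1 is the ester carbonyl carbon, bonded to O6 and to the methylene C9.

To get from this ring to `[CH2:9]=[CH:4][C:8](=[CH2:2])OC(C)=O` and `O=[C:1]=[O:6]`, C9-C1 breaks and C2-O6 breaks. C9-C4 rises to a double bond and C8-C2 rises to a double bond. C4-C8 drops to a single bond, and O6-C1 rises to a double bond.

From the structures the forecaster expected the acetoxy oxygen to help. The forecaster reasoned that positive charge would spread over C2, C8 and C4 if C2-O6 stretched ahead of C9-C1, and, mistakenly, that the lone pair of the acetoxy oxygen would stabilise it; in fact that oxygen sits on the middle carbon of the allyl unit, and cannot share by resonance a charge that rests on the ends, C2 and C4. Still, the forecaster judged that the cost of two broken ring bonds would outweigh the gain in conjugation. The forecaster reasoned that carbon dioxide would be an exceptionally stable molecule to lose. It expected the two cumulated carbonyl bonds and the conjugated diene to repay one carbon-oxygen bond and one carbon-carbon bond, leaving the step downhill.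

Ground rules first: barriers are counted from the reactant at its lowest located minimum; unless something else is named they are given in electronic energy, in the gas phase, at ωB97M-V/def2-TZVP//B3LYP-D3(BJ)/def2-SVP. The saddle point on the way to the diene and carbon dioxide stands at a barrier in electronic energy above the reactant at its lowest located minimum at ωB97M-V/def2-TZVP//B3LYP-D3(BJ)/def2-SVP in the gas phase that comes to 47.3 kcal/mol. The blind forecast of 38.0 kcal/mol for the barrier in electronic energy above the reactant at its lowest located minimum at ωB97M-V/def2-TZVP//B3LYP-D3(BJ)/def2-SVP in the gas phase lies 9.3 kcal/mol under the calculated value. The finished step comes with a reaction energy of 1.7 kcal/mol in electronic energy between the separate, relaxed molecules of the two sides at ωB97M-V/def2-TZVP//B3LYP-D3(BJ)/def2-SVP in the gas phase. On the overall energy of the step, the blind forecast of -10.0 kcal/mol for the reaction energy in electronic energy between the separate, relaxed molecules of the two sides at ωB97M-V/def2-TZVP//B3LYP-D3(BJ)/def2-SVP in the gas phase lies 11.7 kcal/mol under the calculated value.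

The next question for anyone planning around that barrier is what happens on changing the method. Keeping the structures of the saddle point and of the minima on both sides as B3LYP-D3(BJ)/def2-SVP gave them, the barrier in electronic energy above the reactant at its lowest located minimum in the gas phase is 41.5 kcal/mol at B3LYP-D3(BJ)/def2-SVP, 40.8 kcal/mol at B3LYP/6-31G(d), 47.7 kcal/mol at M06-2X/6-311+G(d,p), 46.9 kcal/mol at PBE0-D3(BJ)/def2-SVP and 47.3 kcal/mol at ωB97M-V/def2-TZVP. Step by step, going from B3LYP-D3(BJ)/def2-SVP to B3LYP/6-31G(d)//B3LYP-D3(BJ)/def2-SVP, in electronic energy in the gas phase, moves the barrier, counted from the reactant at its lowest located minimum, by 0.7 kcal/mol, which counts as about the same. Next, going from B3LYP-D3(BJ)/def2-SVP to M06-2X/6-311+G(d,p)//B3LYP-D3(BJ)/def2-SVP, in electronic energy in the gas phase, raises the barrier, counted from the reactant at its lowest located minimum, by 6.1 kcal/mol. And for the remaining pair, going from B3LYP-D3(BJ)/def2-SVP to PBE0-D3(BJ)/def2-SVP//B3LYP-D3(BJ)/def2-SVP, in electronic energy in the gas phase, raises the barrier, counted from the reactant at its lowest located minimum, by 5.4 kcal/mol.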